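How does this reaction run, bond by bond: `O=C[c:8]1nc[cH:5][n:3][n:1]1.CC(C)(c1ncco1)[C:7]#[CH:2]>>CC(C)(c1ncco1)[c:7]1[cH:5]cn[c:8](C=O)[cH:2]1.[N:3]#[N:1]`?

Start with the bonds. C8-C2 and C5-C7 have to form, and C8-N1 and N3-C5 have to break. N1 and N3 leave as dinitrogen. Partner A is `O=C[c:8]1nc[cH:5][n:3][n:1]1`, which bears N1, N3, C5 and C8, and partner B is `[CH:2]#[C:7]C(C)(C)c1ncco1`, which bears C2 and C7. Partner A is a six-membered ring with three nitrogens and a formyl group. That formyl group stands on C8, one of the two ring carbons that must take a new bond, and the other one, C5, carries a hydrogen. In partner B, C2 is the alkyne end with its hydrogen, and C7 carries a carbon with two methyl groups and the oxazole ring. As drawn, from left to right, this step is a Diels-Alder reaction of a triazine or pyridazine with an alkyne in which dinitrogen leaves in the same kinetic step. From the saddle point the path followed at this level leads down to the aromatic ring and dinitrogen and passes the bicyclic adduct's geometry without stopping at a minimum.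

Three questions arise from that drawing. Which partner's HOMO faces the other's LUMO across the narrower gap? Do the two new bonds grow at one pace? And how much of the ring opening has happened by the saddle point?

Take the orbitals. The gap from the HOMO of partner B to the LUMO of partner A at B3LYP-D3(BJ)/def2-SVP, 3.9 eV, is smaller than the gap from the HOMO of partner A to the LUMO of partner B at B3LYP-D3(BJ)/def2-SVP, 6.7 eV.

Now the geometry. In the ring of partner A the calculation has a C8-N1 distance of 1.34 Å at the reactant end of the path and an N3-C5 distance of 1.33 Å. The saddle point, with a single imaginary frequency of 464i cm-1, shows C8-C2 at 2.16 Å and C5-C7 at 2.20 Å and C8-N1 at 1.39 Å and N3-C5 at 1.38 Å at the transition state.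

How far has each bond come? The bond orders are of Wiberg's kind, in the IAO basis and the charges are IAO charges, at B3LYP-D3(BJ)/def2-SVP. C8-C2 stands at 25% of its change in bond order at the transition state, and C5-C7 stands at 24% of its change in bond order. Along the path C8-C2 and C5-C7 change together. On the ring side, C8-N1 stands at 17% of its change in bond order at the transition state, and N3-C5 stands at 15% of its change in bond order. Along the path C8-N1 lags behind C8-C2, and along the path N3-C5 lags behind C8-C2. On average the four forming and breaking bonds stand at 20% of their change in bond order at the transition state, and the transition state is early. The path runs in two stages through a single transition state, with no minimum between them.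

What moves in the imaginary mode? Of the stretching of the four forming and breaking bonds in the imaginary mode, C8-C2 makes up 50%, and of the stretching of the four forming and breaking bonds in the imaginary mode, C5-C7 makes up 47%.

How high is the climb, and where does the step end? Energies are given in electronic energy at PBE0-D3(BJ)/def2-SVP//B3LYP-D3(BJ)/def2-SVP in the gas phase and a barrier is counted from the complex of the two partners, unless something else is named. The calculation gives a barrier of 22.2 kcal/mol at PBE0-D3(BJ)/def2-SVP//B3LYP-D3(BJ)/def2-SVP in the gas phase, in electronic energy, above the complex of the two partners. The path closes with a reaction energy of -102.9 kcal/mol at PBE0-D3(BJ)/def2-SVP//B3LYP-D3(BJ)/def2-SVP in the gas phase, in electronic energy, between the minima at the two ends of the path.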